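Let us read the left side of the board group by group, starting from `[H]/N=[C:4](\C)[C:9](=[O:3])[C:7](=C)C`. C9 is the carbonyl carbon, with O3 on it and a carbon neighbour on either side. One neighbour, C4, bears a methyl group and an imine nitrogen, and that nitrogen carries one hydrogen. The other neighbour, C7, bears a methyl group and a methylene end. Neither structure holds a ring. The whole change, as we have drawn it, is `[H]/N=[C:4](\C)[C:9](=[O:3])[C:7](=C)C>>[O+:3]#[C-:9].[H]/N=[C:4](\C)[C:7](=C)C`. On the right, C9 and O3 have left together as carbon monoxide. The imine unit and the carbon-carbon double bond stay as drawn, and they are now joined directly. So C9-C4 and C9-C7 break, and C4-C7 forms. We follow these bonds along the path below, and by bond order is meant the Wiberg bond order in the IAO basis.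

What should we make of this from the structures alone? The forecaster reasoned that nothing in the starting ketone would push it toward losing carbon monoxide. It argued that the only driving force would be the stability of carbon monoxide and the extended conjugation of the new product. The forecaster judged that trading two sigma bonds for one new sigma bond would demand a heavy electronic reorganization. It expected a high barrier for an open-chain decarbonylation of this type.

The forecaster thought the imine nitrogen's lone pair could feed into C4 and help loosen C9-C4. The forecaster pictured the vinyl carbon C7 as the better migrating group, moving onto C4 with C9 already sliding off. C9-C7 should then stretch markedly before C4-C7 reaches bonding length, so the breaking of C9-C7 should lead and the forming of C4-C7 should lag. The saddle point should come behind the stretching and ahead of the making of the new bond, which would place it central on the path. The imbalance between breaking and forming should give the path two stages through its one saddle point.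

Now the calculation goes on the board, and we walk from left to right. What follows is electronic energy at B3LYP-D3(BJ)/def2-SVP in the gas phase wherever nothing else is named, with each barrier counted from the minimum at the reactant end of the path. Around C9 we have three contacts to watch, and at 1% of the stretch of the path in which the bonds change the electronic energy at B3LYP-D3(BJ)/def2-SVP in the gas phase is 21.1 kcal/mol above the minimum at the reactant end of the path, with C4-C7 at 2.37 Å (bond order 0.03), C9-C4 at 1.59 Å (0.88), C9-C7 at 1.50 Å (0.95).

Next we ask how high the saddle point stands. For that climb we have a barrier in electronic energy above the minimum at the reactant end of the path at B3LYP-D3(BJ)/def2-SVP in the gas phase that comes to 84.1 kcal/mol. Right beside it we set a barrier in electronic energy above the minimum at the reactant end of the path at ωB97M-V/def2-TZVP//B3LYP-D3(BJ)/def2-SVP in the gas phase that comes to 86.8 kcal/mol. As for the height, the blind forecast of 50.0 kcal/mol for the barrier in electronic energy above the minimum at the reactant end of the path at B3LYP-D3(BJ)/def2-SVP in the gas phase lies 34.1 kcal/mol under the calculated value.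

Where does the saddle point stand along the path? The transition state comes at 44% of the stretch of the path in which the bonds change. The blind forecast that the transition state would be central does not hold: judged by how far the bond changes have come, the transition state is early. And what do the bonds look like at that point? At the transition state, C4-C7 is less advanced than C9-C4, and at the transition state, C9-C7 is less advanced than C4-C7.

Do the bonds change together or one after the other? We take each bond's midpoint in turn. C9-C4 is half changed at 29% of the stretch of the path in which the bonds change. C4-C7 is half changed at 53% of that stretch. C9-C7 is half changed at 78% of that stretch. Along the path C9-C4 changes before C4-C7, and along the path C9-C7 lags behind C9-C4. On the sequence, the blind forecast that C9-C7 would change before C4-C7 along the path does not hold: along the path C9-C7 lags behind C4-C7. Concerning the form of the path, the forecast that the path would run in two stages does not hold: along the path the bonds change in one stage.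

Now we move to the other edge of that stretch, with the same three contacts to read. At 100% of the stretch of the path in which the bonds change the electronic energy at B3LYP-D3(BJ)/def2-SVP in the gas phase is 24.6 kcal/mol above the minimum at the reactant end of the path, with C4-C7 at 1.52 Å (bond order 0.99), C9-C4 at 2.65 Å (0.02), C9-C7 at 2.26 Å (0.10). At 100% of that stretch the path is not yet at its end: the energy there lies 19.1 kcal/mol above the minimum at the product end of the path. The calculation gives a 5.5 kcal/mol reaction energy in electronic energy between the minima at the two ends of the path at B3LYP-D3(BJ)/def2-SVP in the gas phase. With the geometries unchanged, a better level, ωB97M-V/def2-TZVP, gives this step a reaction energy of -1.6 kcal/mol.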